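`[CH:7]#[N+:8][S-:3].[CH2:9]=[O:6]`

What does putting a trifluoromethyl group in place of the hydrogen on C7 do to this ring closure?

The single change is the group on C7: a hydrogen in one member, a trifluoromethyl group in the other. Everything else in the two reactions is identical. Drawn with its labels, the hydrogen member runs `[CH:7]#[N+:8][S-:3].[CH2:9]=[O:6]>>[CH:7]1=[N:8][S:3][CH2:9][O:6]1`. The trifluoromethyl member starts from `FC(F)(F)C#[N+][S-]` and meets the same partner, `C=O`.

Let us read the structures before any energy comes in. Two bonds form: C7-O6 and S3-C9. O6-C9 drops to a single bond, and C7-N8 drops from a triple to a double bond. The varied group therefore stands directly on a reacting atom, one that gains a bond in this step. S3, the other end of the chain, is reached from C7 through N8, and the group stands on neither N8 nor S3.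

That leaves some plain questions. How high is the barrier in each member? What happens at the atoms of the new bonds? Where does the step end?

Take the barrier to begin with. The level is ωB97M-V/def2-TZVP//B3LYP-D3(BJ)/def2-SVP in the gas phase, the energies are given in electronic energy and a barrier is counted from the separated molecules, unless something else is named. In the calculation, going from the hydrogen member to the trifluoromethyl member lowers the barrier in electronic energy above the separated molecules at ωB97M-V/def2-TZVP//B3LYP-D3(BJ)/def2-SVP in the gas phase by 1.5 kcal/mol, from 3.5 kcal/mol to 2.0 kcal/mol.

Now look at the transition state of each member, and compare the two for yourself. By bond order is meant the Wiberg bond order in the IAO basis, by charge the IAO charge, at B3LYP-D3(BJ)/def2-SVP. As for the position along the path, the transition state is early in both members.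

Start at the atom that carries the change. C7 receives the new bond C7-O6, and its charge is the place to look. The charge on C7 at the transition state of the hydrogen member, 0.08 e, is more negative than that at the transition state of the trifluoromethyl member, 0.15 e.

Now move along the chain from C7 through N8 to S3, where the other new bond, S3-C9, forms. The same comparison can be made on that atom. The charge on S3 at the transition state of the hydrogen member, 0.01 e, is more negative than that at the transition state of the trifluoromethyl member, 0.04 e.

What about O6 and C9, the two atoms of the partner, and how far and how evenly have the forming bonds moved? The two members are about the same in the mean share of their change in bond order that the two forming bonds have made, the charge on O6, the charge on C9 and the synchronicity, all at the transition state.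

Next comes the far end of the step. The hydrogen member closes to `C1=NSCO1`, and the trifluoromethyl member closes to `FC(F)(F)C1=NSCO1`. Comparing the two sides of each reaction, the calculation has it that the reaction energy in electronic energy between the separate, relaxed molecules of the two sides at ωB97M-V/def2-TZVP//B3LYP-D3(BJ)/def2-SVP in the gas phase for the hydrogen member, -46.2 kcal/mol, is higher than that for the trifluoromethyl member, -51.7 kcal/mol.

One more comparison remains, the barrier taken from the method that supplied the geometries. Computed that way, the barrier in electronic energy above the separated molecules at B3LYP-D3(BJ)/def2-SVP in the gas phase for the hydrogen member, 1.5 kcal/mol, and that for the trifluoromethyl member, 0.5 kcal/mol, are about the same.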